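The reaction `C[C:3]1(O)O[C:9]1(O)[CH3:7].C[CH:1]=[O:5]>>C[CH:1]([OH:5])[C:3](C)(O)O[C:9](O)=[CH2:7]` calls for two new bonds, C3-C1 and O5-H7, and for the loss of two others, C3-C9 and C7-H7. The bonds that change in this step: a carbon-carbon bond forms, a hydrogen-oxygen bond forms, a carbon-carbon bond breaks, a carbon-hydrogen bond breaks, a carbon-carbon single bond becomes a double bond and a carbon-oxygen double bond becomes a single bond; the members of its class, steps that start from two molecules, drawn from a public data set and recomputed here, share this pattern. In the steps of one class the same bonds change and the same ones share an atom; the members have at most 10 non-hydrogen atoms. One molecule is an oxirane, a three-membered ring of C3, C9 and one unlabelled oxygen. C3 carries a methyl group and a hydroxyl group. C9 carries a hydroxyl group and the methyl group whose carbon is C7, and H7 is one of the three hydrogens on that carbon. The other molecule is acetaldehyde: C1 bears a methyl group and a hydrogen and is doubly bonded to O5. At the saddle point the reacting atoms form a ring of six atoms, in the sequence C3, C9, C7, H7, O5, C1. Cleavage of C3-C9 opens the oxirane. C9-C7 rises to a double bond and C1-O5 drops to a single bond. In the open-chain product the former ring oxygen links C3 and C9; C1 now bears a hydroxyl group through O5, with H7 on that oxygen, and C3 bears C1 in place of C9; C9 bears its hydroxyl group, the linking oxygen and the methylene end C7. On geometries from B3LYP-D3(BJ)/def2-SVP throughout: electronic energies in the gas phase, with barriers from the separated molecules. This step's barrier reads 52.4 kcal/mol at B3LYP/def2-SVP and 44.9 kcal/mol at B3LYP-D3(BJ)/def2-SVP, a move by -7.5 kcal/mol. Among the 48 steps of its class computed alike the median move is -7.3 kcal/mol; between -8.4 kcal/mol and -6.2 kcal/mol lie eight of ten: this step lies inside that span. For a next step of this class computed alike: add the class's median to the barrier at B3LYP/def2-SVP and allow for 1.1 kcal/mol: in eight of ten or more of these steps the sum lay that near the barrier at B3LYP-D3(BJ)/def2-SVP. Left as it stands, this step's 52.4 kcal/mol at B3LYP/def2-SVP lies 7.5 kcal/mol from its barrier at B3LYP-D3(BJ)/def2-SVP; adding the median gives 45.1 kcal/mol and leaves 0.2 kcal/mol: within the allowance. This step is itself among the 48 steps counted.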